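How high is the barrier to turning the amide group of this spiro compound? The structure is `[CH2:1]1[N:2]([CH2:7]CC[C@]12N(C)CCC2)[C:4](=[O:5])[c:3]1cc(Br)cc[cH:6]1`. C1 and C7 are the ring carbons on either side of N2 in a piperidine ring, and C1 leads to the spiro carbon, which also belongs to a pyrrolidine ring whose nitrogen carries a methyl group. N2 is bonded to the carbonyl carbon C4, which holds O5 and joins C3 of a benzene ring bearing a bromine atom meta to C3. What happens here is a rotation about the bond from carbon to nitrogen of a tertiary amide. The moving part is C4-N2, the link between the carbonyl group and the piperidine ring. Both geometries and energies rest on a neural network potential named OrbMol v2.

The forecaster took the nitrogen lone pair feeding the carbonyl as the source of partial double character in C4-N2, and held that rotation had to break this conjugation. At the saddle point the lone pair was pictured lying roughly in the carbonyl plane, with the nitrogen pyramidalised and the axis stretched toward a single-bond length. The aryl ring, twisted out of the amide plane by crowding from the ring methylene groups, was judged to compete mildly with the nitrogen for the carbonyl and to lower the barrier relative to simple alkyl amides, while the weakly withdrawing bromine was thought to raise it only a little. With no surroundings to stabilise the polar ground state, the barrier was expected to stay moderate. The branching at the spiro carbon sat a step away from the nitrogen, and it was taken to add only mild ground-state strain and to leave the rotamers nearly equal in energy. A weak interaction between the spiro amine and the carbonyl carbon was neglected, and the forecaster then committed to a single figure.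

Barriers start from the starting minimum, in gas-phase electronic energy. The path crosses an 11.8 kcal/mol barrier. The path was followed from one starting conformer. The guess of 14.8 kcal/mol for the barrier lay 3.0 kcal/mol too high. The potential mimics ωB97M-V/def2-TZVPD. The end lies at 0.2 kcal/mol against the start, which counts as level. C7 and C1 trade places: C7 is on the side of O5 in the form it leaves, C1 in the form it reaches. The dihedral angles trace the turn. The dihedral angle O5-C4-N2-C7 goes from about 0° in the form it leaves to 62° in the transition state and to about 170° in the form it reaches. The dihedral angle O5-C4-N2-C1 is about -160° in the form it leaves, -61° at the saddle point and about -5° in the form it reaches. At the saddle point both groups on N2 lean toward O5, one on each face of the carbonyl plane. The axis itself comes next. At the transition state C4-N2 is 1.43 Å; it is 1.36 Å in the form it leaves and 1.36 Å in the form it reaches. For the axis at the transition state the guess came to 1.45 Å, 0.02 Å too long. The sum of the three bond angles at N2 is 356° in the form it leaves, about 330° in the transition state and 360° in the form it reaches. The bonds at C4 complete the picture. C4-O5 is 1.22 Å in the form it leaves, 1.21 Å in the transition state and 1.22 Å in the form it reaches. In the form it leaves C4-C3 is 1.50 Å, at the transition state 1.49 Å, in the form it reaches 1.50 Å. The group joined through C4-C3 turns as well; the tilt about C4-C3, counted from flat, moves from about 55° through about 0° at the saddle point to about 50°. Only one of the two ways over the top was followed.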